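Notes to self, one-group comparison. Reading the drawn structures first. The phenyl member is `C/[C:9](c1ccccc1)=[S+:2]\[O-:1].FC(F)(F)[C:8]#[CH:3]>>C[C@@:9]1(c2ccccc2)[S:2][O:1][C:8](C(F)(F)F)=[CH:3]1`: C9 carries a methyl group and a phenyl ring and is doubly bonded to S2, and S2 carries O1. On the alkyne partner, C3 has a hydrogen and C8 has the trifluoromethyl group. The other member, `C/[C:9](C1OCCO1)=[S+:2]\[O-:1].FC(F)(F)[C:8]#[CH:3]>>C[C@@:9]1(C2OCCO2)[S:2][O:1][C:8](C(F)(F)F)=[CH:3]1`, swaps the phenyl ring on C9 for a 1,3-dioxolan-2-yl ring, joined through the carbon between its two oxygens. Two bonds form, C9-C3 and O1-C8, and the drawn product is a five-membered ring holding C9, S2, O1, C8 and C3. The varied group sits on C9, an atom that gains a bond.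

The forecaster reasoned that the phenyl ring would conjugate with the carbon-sulfur π bond and stabilise the reactant. It expected that conjugation to be largely lost at the transition state as C9 pyramidalised, and that loss should be paid for in the barrier. The forecaster thought the acetal carbon could not conjugate, so the reactant would gain no such stabilisation. The inductive pull of the two oxygens should work the other way, but the forecaster judged it the weaker effect. The forecaster concluded that the 1,3-dioxolan-2-yl member would have the lower barrier, and it expected a definite gap between the two.

What follows is electronic energy at ωB97M-V/def2-TZVP on geometries from B3LYP-D3(BJ)/def2-SVP in the gas phase wherever nothing else is named, with each barrier counted from the separated molecules. On the direction of the effect, the blind forecast that the 1,3-dioxolan-2-yl member would have the lower barrier does not hold: the barrier in electronic energy above the separated molecules at ωB97M-V/def2-TZVP//B3LYP-D3(BJ)/def2-SVP in the gas phase for the 1,3-dioxolan-2-yl member, 20.6 kcal/mol, is higher than that for the phenyl member, 19.2 kcal/mol. The blind forecast of 2.0 kcal/mol for the gap by which the 1,3-dioxolan-2-yl member would lie below the other, both barriers taken in electronic energy above the separated molecules at ωB97M-V/def2-TZVP//B3LYP-D3(BJ)/def2-SVP in the gas phase, came out 3.4 kcal/mol too large. As a single gap, the barrier in electronic energy above the separated molecules at ωB97M-V/def2-TZVP//B3LYP-D3(BJ)/def2-SVP in the gas phase of the phenyl member lies 1.4 kcal/mol below that of the 1,3-dioxolan-2-yl member.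

Now the two transition states, starting at C9, the atom with the varied group. Charges are IAO charges and bond orders are Wiberg bond orders in the IAO basis, at B3LYP-D3(BJ)/def2-SVP. The transition state is early in both members. At C9 itself, the charge on C9 at the transition state of the 1,3-dioxolan-2-yl member, -0.13 e, is more negative than that at the transition state of the phenyl member, -0.10 e. Turning to the two new bonds and the other atoms that take part, the two members are about the same in the share of its change in bond order that C9-C3 has made, the share of its change in bond order that O1-C8 has made, the charge on O1, the charge on C3 and the charge on C8, all at the transition state.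

The step ends at `C[C@]1(c2ccccc2)C=C(C(F)(F)F)OS1` and `C[C@]1(C2OCCO2)C=C(C(F)(F)F)OS1`. For these end points, the reaction energy in electronic energy between the separate, relaxed molecules of the two sides at ωB97M-V/def2-TZVP//B3LYP-D3(BJ)/def2-SVP in the gas phase for the phenyl member, -51.6 kcal/mol, is higher than that for the 1,3-dioxolan-2-yl member, -56.9 kcal/mol.

One more look at the barriers of the pair: the barrier in electronic energy above the separated molecules at B3LYP-D3(BJ)/def2-SVP in the gas phase for the 1,3-dioxolan-2-yl member, 10.7 kcal/mol, and that for the phenyl member, 10.3 kcal/mol, are about the same.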